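Note to self, on how `O=[C:8]=[CH:4]F` and `CC(C)(C)C[CH:5]=[O:1]` join up. Start with what sits on the reacting atoms. C4 carries a fluorine and a hydrogen and is double-bonded to C8, and C8 also has a double bond to its outer oxygen. On the aldehyde side, C5 carries a hydrogen and a methylene bearing a tert-butyl group, and O1 is the carbonyl oxygen on C5.

The drawn product is `CC(C)(C)C[C@H:5]1[O:1][C:8](=O)[C@H:4]1F`, with a four-membered ring of O1, C5, C4 and C8. So two bonds form in this step: C4-C5 and C8-O1. C4-C8 drops to a single bond, and C5-O1 drops to a single bond.

The saddle point and the minima on both sides were optimised at B3LYP-D3(BJ)/def2-SVP. Every other level here is a single point on those geometries. How high is the barrier for this step? How far does the number shift from one level to another on the same structures? And what becomes of the reaction energy?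

Barriers are counted from the separated molecules; unless something else is named they are given in electronic energy, in the gas phase, at B3LYP-D3(BJ)/def2-SVP.

Shifts come ahead of the barriers themselves. One term can be looked at on its own: at B3LYP-D3(BJ)/def2-SVP, in electronic energy, the D3(BJ) dispersion term lowers the barrier, counted from the separated molecules, by 4.9 kcal/mol. Now the other levels, in turn. Going from B3LYP-D3(BJ)/def2-SVP to ωB97X-D/def2-SVP//B3LYP-D3(BJ)/def2-SVP, in electronic energy in the gas phase, raises the barrier, counted from the separated molecules, by 3.9 kcal/mol. Next in line, going from B3LYP-D3(BJ)/def2-SVP to ωB97M-V/def2-TZVP//B3LYP-D3(BJ)/def2-SVP, in electronic energy in the gas phase, raises the barrier, counted from the separated molecules, by 6.1 kcal/mol.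

Now the barriers, in the same order. For the optimised saddle point, the calculation gives a barrier of 12.8 kcal/mol in electronic energy above the separated molecules at B3LYP-D3(BJ)/def2-SVP in the gas phase. Beside it stands a barrier of 17.7 kcal/mol in electronic energy above the separated molecules at B3LYP/def2-SVP//B3LYP-D3(BJ)/def2-SVP in the gas phase. Then comes a barrier of 16.7 kcal/mol in electronic energy above the separated molecules at ωB97X-D/def2-SVP//B3LYP-D3(BJ)/def2-SVP in the gas phase. The fourth entry in my notes is a barrier of 18.9 kcal/mol in electronic energy above the separated molecules at ωB97M-V/def2-TZVP//B3LYP-D3(BJ)/def2-SVP in the gas phase.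

What about the two ends of the step, the separate reactants and the four-membered ring? The optimised minima give a -44.3 kcal/mol reaction energy in electronic energy between the separate, relaxed molecules of the two sides at B3LYP-D3(BJ)/def2-SVP in the gas phase. Beside it stands a -40.1 kcal/mol reaction energy in electronic energy between the separate, relaxed molecules of the two sides at B3LYP/def2-SVP//B3LYP-D3(BJ)/def2-SVP in the gas phase. Then comes a -49.7 kcal/mol reaction energy in electronic energy between the separate, relaxed molecules of the two sides at ωB97X-D/def2-SVP//B3LYP-D3(BJ)/def2-SVP in the gas phase. The fourth entry for this step is a -45.1 kcal/mol reaction energy in electronic energy between the separate, relaxed molecules of the two sides at ωB97M-V/def2-TZVP//B3LYP-D3(BJ)/def2-SVP in the gas phase.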